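`C[C:7](O)(/[N:3]=[CH:2]\N)[NH2:1]`

I start with the ring in which the bonds change. At the saddle point the reacting atoms N1, C2, N3 and C7 form a ring of four atoms. I read the step off the structures. The reactant is `C[C:7](O)(/[N:3]=[CH:2]\N)[NH2:1]`. C7 carries a methyl group, a hydroxyl group, the amino nitrogen N1 and the imine nitrogen N3. N3 is doubly bonded to C2, and C2 carries an amino group of its own. The product is `C/[C:7](O)=[N:3]/[CH:2](N)[NH2:1]`. Now N1 sits on C2. The amino group has moved across N3, from one carbon to the other.

I go through the bonds one by one. N1-C2 forms. C7-N1 breaks. C2-N3 drops to a single bond. C7-N3 rises to a double bond. That closes the bookkeeping: one bond made, one bond lost, and the double bond shifted to the other side of N3.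

Now the energies. The convention comes ahead of any value: barriers are counted from the minimum at the reactant end of the path; unless something else is named they are given in electronic energy, in the gas phase, at B3LYP-D3(BJ)/def2-SVP. That is also the level at which the saddle point and the two minima were optimised. How high is the climb there? For this step I get a barrier of 63.3 kcal/mol in electronic energy above the minimum at the reactant end of the path at B3LYP-D3(BJ)/def2-SVP in the gas phase. Where does the product end lie? The calculation finds a reaction energy of 11.8 kcal/mol in electronic energy between the minima at the two ends of the path at B3LYP-D3(BJ)/def2-SVP in the gas phase.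

What do the other levels say on the same structures? I take the level without the dispersion term next. It yields a barrier of 63.2 kcal/mol in electronic energy above the minimum at the reactant end of the path at B3LYP/def2-SVP//B3LYP-D3(BJ)/def2-SVP in the gas phase. As for the shift, going from B3LYP-D3(BJ)/def2-SVP to B3LYP/def2-SVP//B3LYP-D3(BJ)/def2-SVP, in electronic energy in the gas phase, moves the barrier, counted from the minimum at the reactant end of the path, by 0.1 kcal/mol, which counts as about the same. For the two ends this single point returns a reaction energy of 11.0 kcal/mol in electronic energy between the minima at the two ends of the path at B3LYP/def2-SVP//B3LYP-D3(BJ)/def2-SVP in the gas phase.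

Then the remaining level. The single points there yield a barrier of 63.1 kcal/mol in electronic energy above the minimum at the reactant end of the path at M06-2X/def2-TZVP//B3LYP-D3(BJ)/def2-SVP in the gas phase. For the two ends they give a reaction energy of 9.6 kcal/mol in electronic energy between the minima at the two ends of the path at M06-2X/def2-TZVP//B3LYP-D3(BJ)/def2-SVP in the gas phase. As for the barrier's shift, going from B3LYP-D3(BJ)/def2-SVP to M06-2X/def2-TZVP//B3LYP-D3(BJ)/def2-SVP, in electronic energy in the gas phase, moves the barrier, counted from the minimum at the reactant end of the path, by 0.2 kcal/mol, which counts as about the same.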